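`C[Si:8](C)(C)[C@H:7]1[CH:9]=[CH:3][C:5]([N+](=O)[O-])=[CH:4]1`

Silyl shift, notes for later. Si8-C9 forms and Si8-C7 breaks. In `C[Si:8](C)(C)[C@H:7]1[CH:9]=[CH:3][C:5]([N+](=O)[O-])=[CH:4]1` the trimethylsilyl group sits on C7, the one ring carbon with no double bond, and in `C[Si:8](C)(C)[C@@H:9]1[CH:7]=[CH:4][C:5]([N+](=O)[O-])=[CH:3]1` it sits on C9. C7 and C9 are directly bonded in the ring, so the silicon moves to a neighbouring carbon. The two ring double bonds move as well: C7-C4 rises to a double bond and C3-C5 rises to a double bond, while C9-C3 drops to a single bond and C5-C4 drops to a single bond. The ring has five carbons on both sides of the arrow, and the nitro group stays on C5.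

So there is one saddle point between these two structures. What number goes with it? And how far does that number move when the structures stay as they are and only the method for the energy changes?

Convention for these notes: the level is ωB97M-V/def2-TZVP//B3LYP-D3(BJ)/def2-SVP in the gas phase and the energies are given in electronic energy, unless something else is named; a barrier is counted from the reactant at its lowest located minimum. The silyl shift has a 12.2 kcal/mol barrier in electronic energy above the reactant at its lowest located minimum at ωB97M-V/def2-TZVP//B3LYP-D3(BJ)/def2-SVP in the gas phase.

Now the same structures at each of the other levels, all side by side. With the saddle point and the minima on both sides kept as optimised at B3LYP-D3(BJ)/def2-SVP, the barrier in electronic energy above the reactant at its lowest located minimum in the gas phase comes to 13.7 kcal/mol at B3LYP-D3(BJ)/def2-SVP, 13.8 kcal/mol at B3LYP-D3(BJ)/6-31G(d), 11.8 kcal/mol at PBE0-D3(BJ)/def2-SVP, 13.8 kcal/mol at ωB97X-D/def2-TZVP and 12.2 kcal/mol at ωB97M-V/def2-TZVP.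

Next, each level on its own, set against the one that produced the geometries. Going from B3LYP-D3(BJ)/def2-SVP to B3LYP-D3(BJ)/6-31G(d)//B3LYP-D3(BJ)/def2-SVP, in electronic energy in the gas phase, moves the barrier, counted from the reactant at its lowest located minimum, by 0.0 kcal/mol, which counts as about the same. On to the next comparison for this silyl shift: going from B3LYP-D3(BJ)/def2-SVP to PBE0-D3(BJ)/def2-SVP//B3LYP-D3(BJ)/def2-SVP, in electronic energy in the gas phase, lowers the barrier, counted from the reactant at its lowest located minimum, by 2.0 kcal/mol. For the same saddle point and the same minima, going from B3LYP-D3(BJ)/def2-SVP to ωB97X-D/def2-TZVP//B3LYP-D3(BJ)/def2-SVP, in electronic energy in the gas phase, moves the barrier, counted from the reactant at its lowest located minimum, by 0.1 kcal/mol, which counts as about the same.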